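`C[C:3]#[N+:9][C-:1](c1cccc(F)c1)[CH:5]=[CH2:8]`

Which bonds have to be made and broken here, and where does C3-C8 stand among them? Read the reaction as drawn: `C[C:3]#[N+:9][C-:1](c1cccc(F)c1)[CH:5]=[CH2:8]>>C[C:3]1=[N:9][C:1](c2cccc(F)c2)=[CH:5][CH2:8]1`. As drawn, from left to right, this step is a 1,5-electrocyclisation of a C-vinyl nitrile ylide.

On the left you have one open-chain molecule, `[CH2:8]=[CH:5][C-:1]([N+:9]#[C:3]C)c1cccc(F)c1`. It carries a formal plus charge on N9 and a formal minus charge on C1. Its reacting ends are C3, the carbon of the triple bond to N9, and C8, the terminal carbon of the vinyl group. On the right you again have one molecule, `CC1=NC(c2cccc(F)c2)=CC1`. It is a five-membered ring of four carbons and one nitrogen, and it has no formal charges.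

What is new on the product side? C3-C8 forms, and this new bond closes the ring. It is the one bond that appears in the drawing. What is gone? No atom leaves and no link is cut outright; what disappears are multiple bonds. C3-N9, triple on the left, stands double on the right. C5-C8 drops to a single bond. C1-C5 rises to a double bond.

And what sits at the reacting atoms? C3 bears a methyl group. C8 is a methylene end with two hydrogens, and C5 bears one hydrogen. C1 bears the aryl ring, a phenyl group with fluorine in the meta position.

Each reaction energy is the difference between the reactant and the product, each at its lowest located minimum: what the product side has, less what the reactant side has; the class is one in which one molecule becomes another; geometries, harmonic frequencies and energies are all computed at B3LYP-D3(BJ)/def2-SVP in the gas phase. This step's reaction energy is -42.9 kcal/mol in electronic energy and -41.0 kcal/mol with zero-point energy: a correction of +1.9 kcal/mol. The correction is a change in zero-point energy, the energy that every vibration keeps even at absolute zero: no molecule is gained or lost here, so the correction reflects stiffer or softer vibrations, not more or fewer of them. Leaving the class aside and counting all 14,077 computed steps in which one molecule becomes another, none larger than 26 non-hydrogen atoms, the middle one of the corrections is 0.0 kcal/mol; four in five stay between -0.9 kcal/mol and +1.8 kcal/mol; for a step whose class is not counted, that gives: the electronic reaction energy as it stands, margin 1.8 kcal/mol. Within the class, over 99 counted steps, the correction has its median at +1.9 kcal/mol; +1.6 kcal/mol to +2.1 kcal/mol holds four of five; the step told here stands inside that range. To estimate the reaction energy with zero-point energy of a further step of this class, add 1.9 kcal/mol to its electronic reaction energy and allow 0.3 kcal/mol, that range's farthest reach from its median; neither margin says how accurate a reaction energy is at this level: each measures the spread of the correction. This step by the coarser rule: -42.9 kcal/mol unchanged, against -41.0 kcal/mol from the calculation, a gap of 1.9 kcal/mol, outside that rule's margin of 1.8 kcal/mol. With the class's median, -42.9 kcal/mol plus 1.9 kcal/mol, the estimate for this step, -41.0 kcal/mol, meets the computed value to the tenth; the nearer estimate is the class's. On the same geometries the more reliable ωB97M-V/def2-TZVP gives this step an electronic reaction energy of -52.1 kcal/mol.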